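The forecaster's first thought on seeing `CC(=O)O/[CH:4]=[CH:1]/[CH:8]=[CH2:7].O=C[C:6](Cl)=[CH2:5]>>CC(=O)O[C@@H:4]1[CH:1]=[CH:8][CH2:7][C@:6](Cl)(C=O)[CH2:5]1` was that the acetoxy oxygen on C4 should push electron density along the chain toward the remote end, C7. As drawn, from left to right, this step is a Diels-Alder reaction. Partner A is `[CH2:7]=[CH:8]/[CH:1]=[CH:4]/OC(C)=O`, which bears C1, C4, C7 and C8, and partner B is `[CH2:5]=[C:6](Cl)C=O`, which bears C5 and C6.

Reading the drawing for myself: C7-C6 and C4-C5 are the two new bonds, and they close a ring of six atoms through C1 and C8. C8-C1 rises to a double bond, while C7-C8, C1-C4 and C6-C5 each drop to a single bond. The acetoxy group sits on C4, C6 carries the chlorine and the formyl group, and C5 is a bare methylene end.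

The forecaster reasoned that the aldehyde and the chlorine make C5 the more electrophilic end of partner B. The forecaster judged the pairing drawn here to be a mismatch, with the less nucleophilic C4 meeting C5 and the more nucleophilic C7 meeting the less electrophilic C6. That mismatch should cost some energy, so the barrier should sit somewhat above that of an ideally matched case. Bringing two molecules together should add a further entropic penalty on top of the electronic barrier.

The two new bonds were expected to be distinctly unequal. The forecaster reasoned that C7-C6 would trail because it builds a quaternary centre against a chlorine and a formyl group. C4-C5, running to the bare methylene, should be the more advanced of the pair. Both should still be long next to their final single-bond lengths, and partner A should be only modestly distorted; the transition state should then lie on the early side.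

Now the saddle point, the endo one, with the formyl group s-cis to the C6-C5 double bond. The optimised structure has a single imaginary frequency of 483i cm-1, and the path has a single stage.

Take the bond to C5: the saddle point has C4-C5 measuring 2.06 Å at the transition state, and the path ends with C4-C5 measuring 1.54 Å at the product end of the path. The blind forecast of 2.15 Å for C4-C5 at the transition state proved 0.09 Å too long, which counts as a hit.

For the bond to C6, the calculation shows C7-C6 measuring 2.46 Å, and the path ends with C7-C6 measuring 1.53 Å at the product end of the path. The blind forecast of 2.45 Å for C7-C6 at the transition state proved 0.01 Å too short, which counts as a hit.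

Next, the energy. The setting, unless another is named: free energy (harmonic, 1 M), ωB97M-V/def2-TZVP//B3LYP-D3(BJ)/def2-SVP, the gas phase, with a barrier measured from the separated molecules. On the orbital side, the gap from the HOMO of partner A to the LUMO of partner B at B3LYP-D3(BJ)/def2-SVP, 3.9 eV, is smaller than the gap from the HOMO of partner B to the LUMO of partner A at B3LYP-D3(BJ)/def2-SVP, 6.5 eV. The 19.2 kcal/mol of electronic energy to distort partner A, the 9.7 kcal/mol of electronic energy to distort partner B and the electronic interaction energy of -20.7 kcal/mol between them add up to the barrier of 8.2 kcal/mol in electronic energy above the separated molecules at B3LYP-D3(BJ)/def2-SVP in the gas phase. One note on the medium for later: at B3LYP-D3(BJ)/def2-SVP, in electronic energy, the SMD (solvation model based on density) continuum model of acetonitrile in place of the gas phase moves the barrier, counted from the separated molecules, by 0.9 kcal/mol: the two values count as about the same. Keeping the structures of the saddle point and of the minima on both sides as B3LYP-D3(BJ)/def2-SVP gave them, the barrier in free energy (harmonic, 1 M) above the separated molecules in the gas phase is 21.7 kcal/mol at B3LYP-D3(BJ)/def2-SVP, 32.4 kcal/mol at B3LYP/6-31G(d), 21.6 kcal/mol at B3LYP-D3(BJ)/6-31G(d), 26.3 kcal/mol at ωB97X-D/def2-SVP and 28.6 kcal/mol at ωB97M-V/def2-TZVP. The blind forecast of 25.0 kcal/mol for the barrier in free energy (harmonic, 1 M) above the separated molecules at ωB97M-V/def2-TZVP//B3LYP-D3(BJ)/def2-SVP in the gas phase proved 3.6 kcal/mol too low.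

Across the whole step, the calculation arrives at a -31.2 kcal/mol reaction energy between the separate, relaxed molecules of the two sides, in free energy (harmonic, 1 M) at ωB97M-V/def2-TZVP//B3LYP-D3(BJ)/def2-SVP in the gas phase.

Last question: how far along is the saddle point? The bond orders are of Wiberg's kind, in the IAO basis and the charges are IAO charges, at B3LYP-D3(BJ)/def2-SVP. The two forming bonds stand at a C4-C5 bond order of 0.45 at the transition state and a C7-C6 bond order of 0.24. The two forming bonds have made 35% of their change in bond order on average. The blind forecast that the transition state would be early holds: this is an early transition state.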